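`C[C:5](C)([C:2]#[CH:9])[O:3][S@@:8](=O)c1cc(F)cc(F)c1`

C9-S8 and C5-O3 are the two bonds at stake in `C[C:5](C)([C:2]#[CH:9])[O:3][S@@:8](=O)c1cc(F)cc(F)c1>>C[C:5](C)=[C:2]=[CH:9][S:8](=O)(c1cc(F)cc(F)c1)=[O:3]`. The step drawn here, read from left to right, is a [2,3] rearrangement of a propargyl sulfinate to an allenyl sulfone.

What is the molecule on the left? C5 bears two methyl groups, the alkyne carbon C2 and the oxygen O3. C2 is triply bonded to C9, the end of the alkyne, which carries one hydrogen. O3 links C5 to the sulfur S8. S8 also carries a second oxygen, drawn double, and a phenyl ring with fluorine at both meta positions, and it has a stereo mark as drawn.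

What is the molecule on the right? C5, C2 and C9 form an allene, with C2 in the middle, double-bonded to both neighbours. C9, at one end, bears one hydrogen and S8. S8 is a sulfone sulfur, O3 being one of its two oxygens drawn double, and it has no stereo mark.

Which bonds are new, and which are gone? C9-S8 is the new bond, joining the end of the carbon chain to sulfur. C5-O3 is lost, which leaves O3 bonded to S8 alone. O3-S8 is drawn single on the left and double on the right. C2-C5 is also drawn single on the left and double on the right. C9-C2 is drawn triple on the left and double on the right.

What shape do the reacting atoms take between the two sides? At the transition state, C5, C2, C9, S8 and O3 form a ring of five atoms.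

The energies are electronic, in the gas phase; one set of geometries, optimised at B3LYP-D3(BJ)/def2-SVP, serves both levels; by reaction energy is meant the difference between the reactant and the product, each at its lowest located minimum. This step's reaction energy is -1.7 kcal/mol at B3LYP-D3(BJ)/def2-SVP and -12.7 kcal/mol at ωB97M-V/def2-TZVP: the reaction energy shifts by -11.0 kcal/mol. In this class, with 85 steps counted, the median shift is -12.5 kcal/mol, with eight of ten between -13.7 kcal/mol and -11.4 kcal/mol; this step is not among those counted; it lies over that span. For a further step in this class, take 12.5 kcal/mol off its reaction energy at B3LYP-D3(BJ)/def2-SVP to estimate the one at ωB97M-V/def2-TZVP; 1.2 kcal/mol is the margin, as far as that span reaches from the median; such a margin covers the move from one level to the other and says nothing of the error left at the second. This step by the rule: -1.7 kcal/mol less 12.5 kcal/mol comes to -14.2 kcal/mol, against -12.7 kcal/mol at ωB97M-V/def2-TZVP, a gap of 1.5 kcal/mol, outside the margin; without the median shift the two values lie 11.0 kcal/mol apart.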